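`C=C/[CH:7]=[N+:5](/C)[O-:2].CC[C:9]#[CH:1]`

We have two bonds to make, C7-C1 and O2-C9, and we put them on the board inside the whole step: `C=C/[CH:7]=[N+:5](/C)[O-:2].CC[C:9]#[CH:1]>>C=C[C@H:7]1[N:5](C)[O:2][C:9](CC)=[CH:1]1`. Every atom on the left stands again on the right, and no atom leaves. C7-N5 drops to a single bond. C1-C9 is drawn triple on the left and double on the right. Let us read the atoms in turn. C7 carries the vinyl group and N5 the methyl group; N5 has a formal positive charge and O2 a formal negative one. On the other molecule, C9 carries the ethyl group and C1 is the terminal carbon with its hydrogen. C7 joins C1 and O2 joins C9, so a ring of five atoms closes, with N5 and O2 side by side in it and no formal charge left. As drawn, from left to right, this step is a 1,3-dipolar cycloaddition of a nitrone to an alkyne.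

We locate the saddle point, where the reacting atoms form a ring of five atoms, and the minima on both sides at B3LYP-D3(BJ)/def2-SVP; every other level here is a single point on those structures. Here the level is B3LYP-D3(BJ)/def2-SVP in the gas phase, energies are told in electronic energy and a barrier is measured from the separated molecules, save where something else is named. What does each of the other levels do to the barrier? How high is the barrier at each level? And what reaction energy does each level give?

Let us take the shifts in turn. We hold the functional of the geometry's own level and change the basis set. In electronic energy in the gas phase, the change from B3LYP-D3(BJ)/def2-SVP to B3LYP-D3(BJ)/6-31G(d)//B3LYP-D3(BJ)/def2-SVP moves the barrier, counted from the separated molecules, by 0.9 kcal/mol: the two values count as about the same. Now we hold that basis set and change the functional. In electronic energy in the gas phase, the change from B3LYP-D3(BJ)/def2-SVP to M06-2X/6-31G(d)//B3LYP-D3(BJ)/def2-SVP moves the barrier, counted from the separated molecules, by 0.7 kcal/mol: the two values count as about the same. Back on the basis set of the geometry's own level, we change the functional again. In electronic energy in the gas phase, the change from B3LYP-D3(BJ)/def2-SVP to ωB97X-D/def2-SVP//B3LYP-D3(BJ)/def2-SVP raises the barrier, counted from the separated molecules, by 2.1 kcal/mol. Then comes the remaining level, with a functional and a basis set of its own. In electronic energy in the gas phase, the change from B3LYP-D3(BJ)/def2-SVP to ωB97M-V/def2-TZVP//B3LYP-D3(BJ)/def2-SVP raises the barrier, counted from the separated molecules, by 3.5 kcal/mol.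

Now the barriers themselves, in the same order. The geometry's own level gives a barrier of 11.0 kcal/mol at B3LYP-D3(BJ)/def2-SVP in the gas phase, in electronic energy, above the separated molecules. With its functional and the other basis set, the calculation finds a barrier of 10.1 kcal/mol at B3LYP-D3(BJ)/6-31G(d)//B3LYP-D3(BJ)/def2-SVP in the gas phase, in electronic energy, above the separated molecules. Holding that basis set and changing the functional, we write down a barrier of 11.7 kcal/mol at M06-2X/6-31G(d)//B3LYP-D3(BJ)/def2-SVP in the gas phase, in electronic energy, above the separated molecules. On the basis set of the geometry's own level, the next functional brings a barrier of 13.1 kcal/mol at ωB97X-D/def2-SVP//B3LYP-D3(BJ)/def2-SVP in the gas phase, in electronic energy, above the separated molecules. The remaining level closes the row with a barrier of 14.5 kcal/mol at ωB97M-V/def2-TZVP//B3LYP-D3(BJ)/def2-SVP in the gas phase, in electronic energy, above the separated molecules.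

We turn to the closed ring on the right of the board. The geometry's own level has a -43.8 kcal/mol reaction energy at B3LYP-D3(BJ)/def2-SVP in the gas phase, in electronic energy, between the separate, relaxed molecules of the two sides. Its functional with the other basis set has a -45.3 kcal/mol reaction energy at B3LYP-D3(BJ)/6-31G(d)//B3LYP-D3(BJ)/def2-SVP in the gas phase, in electronic energy, between the separate, relaxed molecules of the two sides. Changing the functional on that basis set, we write down a -50.9 kcal/mol reaction energy at M06-2X/6-31G(d)//B3LYP-D3(BJ)/def2-SVP in the gas phase, in electronic energy, between the separate, relaxed molecules of the two sides. The next entry in the row is a -50.3 kcal/mol reaction energy at ωB97X-D/def2-SVP//B3LYP-D3(BJ)/def2-SVP in the gas phase, in electronic energy, between the separate, relaxed molecules of the two sides. The remaining level closes it with a -46.8 kcal/mol reaction energy at ωB97M-V/def2-TZVP//B3LYP-D3(BJ)/def2-SVP in the gas phase, in electronic energy, between the separate, relaxed molecules of the two sides.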